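Straight off the drawing: `F[Si:9](F)(F)[CH2:1]/[CH:8]=[CH:5]/C1CCCC1>>F[Si:9](F)(F)[C@H:5](C1CCCC1)[CH:8]=[CH2:1]`. On the left, the trifluorosilyl group sits on C1, and Si9 is the silicon that carries the three fluorines. C1 is a methylene carbon with two hydrogens, and its other neighbour is C8. C8 holds one hydrogen and a double bond to C5. C5, at the other end of this three-carbon chain, holds one hydrogen and a cyclopentyl group, a saturated ring of five carbons joined to C5 through one ring carbon. The double bond is drawn trans across C8 and C5. In the reaction, silicon travels from one end of the chain to the other in one step: the Si9-C1 bond breaks and the Si9-C5 bond forms. C1-C8 rises to a double bond, and C8-C5 drops to a single bond. What is new in the product is a terminal vinyl group made of C8 and C1, and a C5 that now bears Si9, the cyclopentyl group, the vinyl group and one hydrogen. C5 is now a stereocentre, drawn with one configuration.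

For this reaction's class there is a card (a summary in numbers, counted over reactions of one class), made from 34 reactions that we computed ourselves; as drawn, each is a 1,3-silyl shift of an allylsilane; these reactions all start from an allylsilane with an (E) group at position 3 and three fluorines on silicon. A barrier counts from the minimum at the reactant end of the path; all energies are electronic, at ωB97M-V/def2-TZVP//B3LYP-D3(BJ)/def2-SVP in the gas phase. The card's barriers have a median of 47.0 kcal/mol; eight of ten lie between 44.6 kcal/mol and 50.2 kcal/mol. For a member left out, the estimate by the others' median lies 1.5 kcal/mol from its calculated barrier on the mean; it comes within two kcal/mol for 71% of the members. For this reaction the estimate, the median of the other members, is 47.0 kcal/mol. Computed for this reaction itself, the barrier is 46.6 kcal/mol. Among the card's barriers this one lies inside the span that holds eight of ten. At 0.4 kcal/mol too high, the estimate's miss is smaller than the card's mean error of 1.5 kcal/mol. At the saddle point, in eight of ten of the card's reactions Si9-C5 measures between 2.14 Å and 2.20 Å; the card's estimate is 2.18 Å, the calculated length 2.16 Å; in eight of ten of the card's reactions Si9-C1 measures between 2.15 Å and 2.23 Å; the card's estimate is 2.21 Å, the calculated length 2.16 Å.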